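The forecaster could see the drawn structures and the list of changing bonds, and it could see no number from the calculation. Every later judgement therefore has to start from connectivity alone.

The step as drawn is `Brc1ccc([C:4]2=[CH:1][CH2:8]S[CH2:9]2)cc1>>Brc1ccc(-[c:4]2[cH:1][cH:8]s[cH:9]2)cc1.[H][H]`. The step drawn here, read from left to right, is a loss of dihydrogen from a five-membered ring (a 1,4-elimination across the ring).

The drawing already fixes a good deal. The reactant carries a five-membered ring made of C4, C1, C8, the sulfur and C9, with a double bond between C1 and C4. C8 and C9 both stand next to the sulfur. C8 is joined to C1, and C9 is joined to C4. The bromophenyl group sits on C4. Each of C8 and C9 holds two hydrogens, and only one of each pair leaves: H8 from C8 and H9 from C9. So H8-C8 and C9-H9 break, and H8-H9 forms. Neither C1 nor C4 loses a hydrogen. In the product ring, drawn with alternating bonds, C8-C1 and C4-C9 gain double-bond character and C1-C4 drops to a single bond.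

The forecaster reasoned that H9, C9, C4, C1, C8 and H8 would form a cyclic array. It assumed that the sulfur would be a spectator bridge. The forecaster argued that two strong carbon-hydrogen bonds would have to stretch substantially before the new bond could repay anything. It expected the two hydrogens to be brought together from opposite sides of the sulfur. The forecaster expected the aromatic product ring to lower the barrier somewhat, and it judged the effect of the bromophenyl group to be minor. The forecaster concluded that the elimination should still be costly.

For the saddle point, the forecaster expected both carbon-hydrogen bonds to be stretched well past their normal length. It expected the bond between the hydrogens to be close to its final length. The forecaster reasoned that this bond should be largely made, and that the carbon-hydrogen bonds should be only partly broken. The forecaster pictured the transition state as central.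

What, then, does the calculation give? For the energetics of the step, energies are given in free energy (harmonic, 1 M) at ωB97M-V/def2-TZVP//B3LYP-D3(BJ)/def2-SVP in the gas phase and a barrier is counted from the reactant at its lowest located minimum, unless something else is named. The overall balance of the step comes out as a reaction energy of 3.5 kcal/mol at ωB97M-V/def2-TZVP//B3LYP-D3(BJ)/def2-SVP in the gas phase, in free energy (harmonic, 1 M), between the separate, relaxed molecules of the two sides. The climb itself amounts to a 59.2 kcal/mol barrier at ωB97M-V/def2-TZVP//B3LYP-D3(BJ)/def2-SVP in the gas phase, in free energy (harmonic, 1 M), above the reactant at its lowest located minimum. The blind forecast of 46.0 kcal/mol for the barrier in free energy (harmonic, 1 M) above the reactant at its lowest located minimum at ωB97M-V/def2-TZVP//B3LYP-D3(BJ)/def2-SVP in the gas phase proved 13.2 kcal/mol too low.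

The geometry comes next, beginning with the bond that the two leaving hydrogens make. The path ends with an H8-H9 distance of 0.76 Å at the product end of the path, and on its way it passes through an H8-H9 distance of 1.03 Å at the transition state. The forecast of 0.98 Å for H8-H9 proved 0.05 Å too short, which counts as a hit.

On the side of C9, the optimised structures take the breaking bond from a C9-H9 distance of 1.10 Å at the reactant end of the path to a C9-H9 distance of 1.53 Å at the transition state. The forecast of 1.50 Å for C9-H9 proved 0.03 Å too short, which counts as a hit.

Across the ring, the path takes the other breaking bond from an H8-C8 distance of 1.10 Å at the reactant end of the path to an H8-C8 distance of 1.54 Å at the transition state.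

How far has each bond come at the saddle point? Bond orders and charges address this; by bond order is meant the Wiberg bond order in the IAO basis, by charge the IAO charge, at B3LYP-D3(BJ)/def2-SVP. The two breaking bonds stand at a bond order of 0.44 for H8-C8 at the transition state and a bond order of 0.46 for C9-H9. The forming bond stands at a bond order of 0.44 for H8-H9. Within the ring, the computed values are a bond order of 1.29 for C8-C1, a bond order of 1.23 for C4-C9 and a bond order of 1.54 for C1-C4.

The leaving hydrogens can be followed by charge as well. H8 goes from 0.14 e on H8 at the reactant end of the path to 0.01 e on H8 at the transition state. H9 goes from 0.14 e on H9 at the reactant end of the path to 0.01 e on H9 at the transition state.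

Expressed as progress, H8-H9 has made 44% of its change in bond order; H8-C8 has made 52% of its change in bond order; and C9-H9 has made 51% of its change in bond order. By this measure, H8-H9 falls short of the largely made bond that the forecaster expected, and it trails the carbon-hydrogen bonds. The three forming and breaking bonds have made 49% of their change in bond order on average, and the calculation assigns a synchronicity of 0.95 at the transition state. The path has a single stage, and along the path H8-C8 and C9-H9 change together. H8-C8 and C9-H9 are about equally far along at the transition state. The blind forecast that the transition state would be central holds: this is a central transition state.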